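`o1[c:3](-[c:8]2[c:10](-[c:7]3[cH:9]cn[n:12]3[CH3:6])[cH:4]cc(Cl)[cH:5]2)[n:1]nc1-c1ccc(c(c1)OC)OC`

The rings here form a chain: a benzene carrying methoxy groups is bonded to an oxadiazole, the oxadiazole joins through C3 to C8 of a central benzene that also carries chlorine, and C10 of that benzene is bonded to C7 of a pyrazole with a methyl group on N12. Here is the drawing: `o1[c:3](-[c:8]2[c:10](-[c:7]3[cH:9]cn[n:12]3[CH3:6])[cH:4]cc(Cl)[cH:5]2)[n:1]nc1-c1ccc(c(c1)OC)OC`

You asked what it costs to turn that pyrazole, and the moving part is C10-C7. The motion is the passage of two joined aromatic rings through a common plane. Next to the axis, N12 bears a methyl group, C9 bears a hydrogen, C8 bears an aryl ring and C4 bears a hydrogen. Going through the plane brings C8 past C9 and C4 past N12.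

Before any number was in hand, the forecaster judged this flat passage the gentler of the pair, because it kept the oxadiazole and the methyl group on opposite sides rather than pressing them together. Still, it saw trouble at both edges at once, the oxadiazole against H9 and the methyl against H4, and likened this to the anti passage of a doubly ortho-substituted biphenyl. It reckoned the cost would be eased, as the exterior angles of the pyrazole splayed its neighbours outward and the oxadiazole could turn to present its thin face to H9. It also allowed that C10-C7 could stretch, that the substituents could bend out of plane, and that conjugation between the rings would give a little back in the flat form. On those grounds it settled on a moderate barrier, clearly above that of a singly hindered biaryl yet far from restricted rotation. For the start, it judged that the methyl and the oxadiazole would drive the rings well out of plane, while some conjugation and the splayed geometry held the twist short of perpendicular.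

Now the calculation. Coordinates and energies are those of the neural network potential OrbMol v2. The twist of one ring against the other moves from about 60° through 5° at the saddle point to about 60°. At the transition state the torsion angle C8-C10-C7-N12 comes to 174°. Where C8 passes C9, C3···H9 closes to 2.33 Å at the saddle, and at the saddle point, where C4 meets N12, H4···H6 is down to 2.03 Å. C10-C7 keeps the value 1.48 Å from start to end. At the saddle point the angle C8-C10-C7 comes to 122°; it is 124° at the start and 124° at the end. The potential stands in for ωB97M-V in def2-TZVPD. C3-C8 turns as well on the way. Barriers start from the starting minimum, in gas-phase electronic energy. Your answer: the pyrazole crosses a barrier of 11.0 kcal/mol. The path began from one starting conformer. The end lies at 0.0 kcal/mol against the start, which counts as level. The passage with C8 facing N12 was not computed. The forecast of 10.5 kcal/mol for the barrier came out 0.5 kcal/mol too low, and the guess of 60° for the twist at the start met the computed value.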